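The forecaster had before it the two structures, the bonds that change, the level, the medium and what was asked; it had no number from the calculation. The structures themselves say a good deal. In `CC[C:3](=[O:2])/[C:4](=[C:8](/C)[O:7][SiH:1](C)C)C(F)(F)F` silicon, carrying a hydrogen and two methyl groups, sits on O7. O7 is bonded to C8, which bears a methyl group and is doubly bonded to C4. C4 bears the trifluoromethyl group and is joined to C3, the ketone carbon that holds O2 and an ethyl group. In `CC/[C:3]([O:2][SiH:1](C)C)=[C:4](/[C:8](C)=[O:7])C(F)(F)F` silicon sits on O2. O2-Si1 forms and O7-Si1 breaks, while C3-C4 rises to a double bond, C8-O7 rises to a double bond, O2-C3 drops to a single bond and C4-C8 drops to a single bond. What the drawings leave open is how high the passage lies, how long the two bonds at silicon are at the saddle point, and where along the path that point falls.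

The forecaster pictured silicon bridging O2 and O7 in a hypervalent arrangement. It reasoned that the shift would be relatively easy because silicon would expand its coordination readily and the migrating group would never become a free ion. It argued that the trifluoromethyl group on C4 would lower the basicity of both oxygens. The forecaster reasoned that the attraction of O2 toward silicon would weaken, and it expected a barrier raised by that loss. The forecaster reasoned that the two ends would be nearly equivalent, with an ethyl group on one carbonyl carbon and a methyl group on the other. The transition state should therefore sit near the middle of the path, and the two silicon-oxygen distances should be similar. Both bonds at silicon should be stretched beyond a normal single bond, and the breaking bond should be slightly the shorter of the two.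

For the energies of what follows, the level is ωB97M-V/def2-TZVP//B3LYP-D3(BJ)/def2-SVP in the gas phase and the energies are given in free energy (harmonic, 1 atm), unless something else is named; a barrier is counted from the minimum at the reactant end of the path. In the calculation the passage of silicon from O7 to O2 faces a barrier in free energy (harmonic, 1 atm) above the minimum at the reactant end of the path at ωB97M-V/def2-TZVP//B3LYP-D3(BJ)/def2-SVP in the gas phase that comes to 6.4 kcal/mol. The blind forecast of 20.0 kcal/mol for the barrier in free energy (harmonic, 1 atm) above the minimum at the reactant end of the path at ωB97M-V/def2-TZVP//B3LYP-D3(BJ)/def2-SVP in the gas phase lies 13.6 kcal/mol over the calculated value. The step as a whole carries a 0.3 kcal/mol reaction energy in free energy (harmonic, 1 atm) between the minima at the two ends of the path at ωB97M-V/def2-TZVP//B3LYP-D3(BJ)/def2-SVP in the gas phase.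

Now the two bonds at silicon. Silicon enters the step with an O7-Si1 distance of 1.73 Å at the reactant end of the path and passes through an O7-Si1 distance of 1.91 Å at the transition state. The forecast of 2.00 Å for O7-Si1 is 0.09 Å longer than the calculated value and counts as a hit. On the other side, the product end of the path has an O2-Si1 distance of 1.74 Å at the product end of the path, and the optimised saddle point has an O2-Si1 distance of 1.93 Å at the transition state. The forecast of 2.05 Å for O2-Si1 is 0.12 Å longer than the calculated value and counts as a hit. O2-Si1 at the transition state, 1.93 Å, and O7-Si1, 1.91 Å, are about the same.

How far have the bonds come? Here charges are IAO charges and bond orders are Wiberg bond orders in the IAO basis, at B3LYP-D3(BJ)/def2-SVP. The computed saddle point carries a C3-C4 bond order of 1.28 at the transition state and a C4-C8 bond order of 1.32. Across the carbon-oxygen bonds it carries a C8-O7 bond order of 1.42 and an O2-C3 bond order of 1.45. The path starts with a charge of -0.52 e on O7 at the reactant end of the path and reaches a charge of -0.46 e on O7 at the transition state. On the other oxygen it starts with a charge of -0.44 e on O2 at the reactant end of the path and reaches a charge of -0.44 e on O2 at the transition state. At silicon itself the bonds stand at an O2-Si1 bond order of 0.44 and an O7-Si1 bond order of 0.45. O2-Si1 has made 61% of its change in bond order, and O7-Si1 has made 37% of its change in bond order. The two forming and breaking bonds have made 49% of their change in bond order on average. The blind forecast that the transition state would be central holds: the saddle point is central.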